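`COC[C:3](=[CH2:4])[CH2:2][O:7][S@@:8](C)=O`

C4-S8 has to form and C2-O7 has to break in `COC[C:3](=[CH2:4])[CH2:2][O:7][S@@:8](C)=O>>COC[C:3]([CH2:4][S@:8](C)(=O)=[O:7])=[CH2:2]`. As drawn, from left to right, this step is a [2,3] rearrangement of an allyl sulfinate to an allyl sulfone. On the left, the methylene carbon C2 carries O7, O7 is joined to S8, and S8 also holds a methyl group and a second oxygen. C3 carries the methoxymethyl group and is double-bonded to the methylene end C4. On the right, S8 is bonded to C4 and holds two oxygens and the methyl group. C3-C2 rises to a double bond and C4-C3 drops to a single bond. O7 stays on S8, and O7-S8 gains double-bond character. The carbon chain stays intact, and the sulfur group ends up at its other end.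

Does S8 take hold of C4 while O7 is still attached to C2, or does one bond run ahead of the other? Where between reactant and product does the saddle point lie? And how high is it?

The bond orders are of Wiberg's kind, in the IAO basis and the charges are IAO charges, at B3LYP-D3(BJ)/def2-SVP. The reacting atoms form a ring of five atoms at the transition state, with 2.57 Å for C4-S8 and 2.12 Å for C2-O7 at the transition state. For scale, the starting material has C2-O7 measuring 1.44 Å at the reactant end of the path, and the end of the step has C4-S8 measuring 1.83 Å at the product end of the path. Which bond has come further? C4-S8 stands at 28% of its change in bond order at the transition state, and C2-O7 stands at 65% of its change in bond order. Along the path C4-S8 lags behind C2-O7. Along the carbon chain, the saddle point shows a C3-C2 bond order of 1.43 at the transition state beside a C4-C3 bond order of 1.47. The transition state is central, and along the path the bonds change in one stage.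

Where does the charge go while C2-O7 breaks? The calculation has a charge of -0.58 e on O7 at the reactant end of the path and a charge of -0.76 e on O7 at the transition state. On sulfur there is a charge of 1.24 e on S8 at the reactant end of the path and a charge of 1.44 e on S8 at the transition state.

Now the cost of the step. Unless the sentence names something else, read every energy as enthalpy at ωB97M-V/def2-TZVP on geometries from B3LYP-D3(BJ)/def2-SVP in the gas phase and every barrier as measured from the minimum at the reactant end of the path. The climb comes out as a barrier of 37.2 kcal/mol at ωB97M-V/def2-TZVP//B3LYP-D3(BJ)/def2-SVP in the gas phase, in enthalpy, above the minimum at the reactant end of the path. And where does the step end? The path closes with a -10.7 kcal/mol reaction energy at ωB97M-V/def2-TZVP//B3LYP-D3(BJ)/def2-SVP in the gas phase, in enthalpy, between the minima at the two ends of the path.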